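The bonds to account for in `COC1=[CH:7][C@@:9]2(C(C)(C)C)[N:6]=[N:3][C@@H:10]1[N:4]=[N:1]2>>COc1[cH:10][n:3][n:6][c:9](C(C)(C)C)[cH:7]1.[N:4]#[N:1]` are C9-N1 and N4-C10: both break, and none forms. As drawn, from left to right, this step is a retro-Diels-Alder loss of dinitrogen from the bicyclic adduct of an azine and an alkyne. The reactant `COC1=[CH:7][C@:9]2(C(C)(C)C)[N:1]=[N:4][C@H:10]1[N:3]=[N:6]2` is a bicycle with two bridgehead carbons, C9 and C10, joined by three bridges of two atoms each. One bridge is N6 and N3, doubly bonded to each other. A second is N1 and N4, also doubly bonded to each other. The third is C7 and an unlabelled ring carbon, likewise joined by a double bond. That unlabelled carbon carries the methoxy group and is bonded to C10, and C7 carries one hydrogen. C9 carries the tert-butyl group, and its three ring bonds run to C7, N6 and N1. C10 carries one hydrogen, and its three ring bonds run to the methoxy-bearing carbon, N3 and N4. With C9-N1 and N4-C10 broken, N1 and N4 leave as dinitrogen, `[N:4]#[N:1]`, and N1-N4, drawn double in the reactant, becomes a triple bond. The other product is the pyridazine `COc1[cH:10][n:3][n:6][c:9](C(C)(C)C)[cH:7]1`, a single six-membered ring of four carbons and the adjacent N3 and N6, in which C9-N6, C9-C7 and C10-N3 gain double-bond character. The two barriers told here count from the reactant at its lowest located minimum; in this class one molecule passes through the saddle point; all at B3LYP-D3(BJ)/def2-SVP, geometries and harmonic frequencies too, as an ideal gas at 298.15 K and 1 atm. A Gibbs free energy of activation adds to the electronic barrier the changes in zero-point energy, thermal enthalpy and, times minus the temperature, entropy. A barrier of 0.5 kcal/mol in free energy stands beside this step's electronic barrier of 1.2 kcal/mol: the correction is -0.7 kcal/mol. Over 53 counted steps of the class: a median correction of -0.8 kcal/mol, -1.0 kcal/mol to -0.7 kcal/mol for four in five; this step's correction lies at the upper end of that range. Once 0.8 kcal/mol was taken off, the electronic barrier came within the margin, 0.2 kcal/mol, of the barrier in free energy in at least four of five counted steps; estimate a further step likewise. For this step the median correction gives 0.4 kcal/mol, the computed barrier 0.5 kcal/mol: a gap of 0.1 kcal/mol, inside the margin.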